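Notes on one forecast, kept for my own later use. The forecaster had the drawn structures, the bonds that change, the level, the medium and the question asked. It had no computed number of any kind: no barrier, no length, no charge.

The reaction as drawn: `O=C1CC[N+:3](=[CH2:5])[N-:8]1.COC[CH:1]=[CH2:9]>>COC[C@H:1]1[CH2:5][N:3]2CCC(=O)[N:8]2[CH2:9]1`.

As drawn, from left to right, this step is a 1,3-dipolar cycloaddition of an azomethine imine to an alkene.

Partner A is `[CH2:5]=[N+:3]1CCC(=O)[N-:8]1`, which bears N3, C5 and N8, and partner B is `[CH2:9]=[CH:1]COC`, which bears C1 and C9.

Reading the drawing: the ring of partner A holds five atoms, N3 and N8 among them, and a carbonyl carbon is bonded to N8. N3 carries the formal plus charge and the exocyclic methylene C5, while N8 carries the formal minus charge. In partner B, C1 bears the methoxymethyl group and C9 is the terminal methylene. Two bonds form, C5-C1 and N8-C9. In the same step C5-N3 drops to a single bond, and C1-C9 drops to a single bond. The product, `COC[C@H]1CN2CCC(=O)N2C1`, has two five-membered rings sharing the nitrogen-nitrogen bond.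

Lengths came up in the forecast like this. The forecaster reasoned that carbon-carbon bonds would form at greater distances than carbon-nitrogen bonds because of the larger carbon radius. It reasoned that N8 would stand closer to its final distance because it was the more nucleophilic end and C9 the terminal carbon. C5-C1 should be the longer of the two forming bonds and N8-C9 the shorter.

The forecaster judged that both bonds would still be distant from their final values. It assumed that the alkene would be only partly pyramidalized. It concluded that the transition state would sit centrally between complex and product.

The forecaster reasoned that the alkene was only weakly electron-rich and that the ring carbonyl stabilised the dipole. It concluded that the orbital gap would be moderate and that nothing would strongly activate the step.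

Now the calculation, item by item, with geometry to begin with.

The path runs in one stage. Its saddle point has the endo shape. The optimised structure there has a C5-C1 distance of 2.16 Å at the transition state.

The forecast of 2.30 Å for C5-C1 was 0.14 Å too long, which counts as a hit.

The other forming bond comes in at an N8-C9 distance of 2.18 Å.

The forecast of 2.15 Å for N8-C9 was 0.03 Å too short, which counts as a hit.

For scale, the path ends with a C5-C1 distance of 1.54 Å at the product end of the path and an N8-C9 distance of 1.44 Å. The guess that N8-C9 would stand closer to its final distance does not hold: at the saddle point it has further to go than C5-C1.

How far have the bonds come at the saddle point? A note on the yardstick: the charges are IAO charges and the bond orders are of Wiberg's kind, in the IAO basis, at B3LYP-D3(BJ)/def2-SVP. The two new bonds stand at a C5-C1 bond order of 0.40 at the transition state and an N8-C9 bond order of 0.34. The two old double bonds of the partners stand at a C5-N3 bond order of 1.36 and a C1-C9 bond order of 1.49. C5-C1 has made 40% of its change in bond order, and N8-C9 has made 34% of its change in bond order. The two forming bonds have made 37% of their change in bond order on average.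

The blind forecast that the transition state would be central does not hold: the transition state is early.

Charges next, each atom beside its own starting value. Partner A has C5 with a charge of -0.23 e at the reactant end of the path and C5 with a charge of -0.16 e at the transition state. Its other terminus has N8 with a charge of -0.34 e at the reactant end of the path and N8 with a charge of -0.28 e at the transition state. Partner B has C1 with a charge of -0.16 e at the reactant end of the path and C1 with a charge of -0.20 e at the transition state. Its terminal carbon has C9 with a charge of -0.26 e at the reactant end of the path and C9 with a charge of -0.23 e at the transition state.

Turning to energy, what follows is electronic energy at ωB97M-V/def2-TZVP on geometries from B3LYP-D3(BJ)/def2-SVP in the gas phase, with each barrier counted from the complex of the two partners, wherever nothing else is named. Over the whole step the calculation has a -38.6 kcal/mol reaction energy between the minima at the two ends of the path, in electronic energy at ωB97M-V/def2-TZVP//B3LYP-D3(BJ)/def2-SVP in the gas phase.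

Reaching the saddle point costs each partner something. The electronic distortion energy of partner A at B3LYP-D3(BJ)/def2-SVP in the gas phase, 13.8 kcal/mol, is larger than that of partner B, 11.7 kcal/mol. Against that stands an electronic interaction energy of -21.1 kcal/mol between the two distorted partners at the transition state at B3LYP-D3(BJ)/def2-SVP in the gas phase.

Now, how high is the barrier?

Keeping the structures of the saddle point and of the minima on both sides as B3LYP-D3(BJ)/def2-SVP gave them, the barrier in electronic energy above the complex of the two partners in the gas phase is 13.2 kcal/mol at B3LYP-D3(BJ)/def2-SVP, 16.0 kcal/mol at B3LYP-D3(BJ)/def2-TZVP, 12.9 kcal/mol at PBE0-D3(BJ)/def2-TZVP, 17.5 kcal/mol at ωB97X-D/def2-TZVP and 15.7 kcal/mol at ωB97M-V/def2-TZVP.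

The blind forecast of 21.0 kcal/mol for the barrier in electronic energy above the complex of the two partners at ωB97M-V/def2-TZVP//B3LYP-D3(BJ)/def2-SVP in the gas phase was 5.3 kcal/mol too high.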